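Can you take me through this ring opening, and tell me what its barrier says about a further reaction of the same kind?

Start with the groups on the drawing, `CC(C)C[C:5]1=[CH:8][CH2:7][CH2:3]1>>CC(C)C[C:5]([CH:8]=[CH2:7])=[CH2:3]`: an isobutyl group sits on C5, and C8, C7 and C3 carry hydrogens alone. As drawn, from left to right, this step is an electrocyclic ring opening of a cyclobutene.

The reactant, `CC(C)C[C:5]1=[CH:8][CH2:7][CH2:3]1`, is a neutral hydrocarbon with a four-membered carbon ring and a branched side chain. Going round that ring, C5 is double-bonded to C8, C8 is joined to C7, C7 to C3, and C3 to C5. C5 bears no hydrogen: its three neighbours are C8, C3 and the methylene carbon of the side chain. C8 bears one hydrogen. C7 and C3 are both methylene carbons, each with two hydrogens. The side chain runs from its methylene carbon to a carbon with one hydrogen and two methyl groups. None of its atoms carries a label, and none of its bonds changes in this step.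

Now the bonds. Four of them change, all among the labelled ring atoms. C7-C3, the ring bond opposite the double bond, breaks. C7-C8 rises to a double bond. C5-C3 rises to a double bond. C8-C5 drops to a single bond. No atom enters or leaves, so reactant and product are isomers.

What is new in the product, `[CH2:7]=[CH:8][C:5](=[CH2:3])CC(C)C`, is an open chain: a diene whose two double bonds are joined through C8-C5, each ending in a methylene carbon, with the side chain on C5.

In this class one molecule passes through the saddle point; level, geometries and harmonic frequencies: B3LYP-D3(BJ)/def2-SVP; an ideal gas, 298.15 K, 1 atm; barriers count from the reactant at its lowest located minimum. From electronic to Gibbs free energy a barrier adds three changes: zero-point energy, thermal enthalpy, and entropy times minus the temperature. The barrier goes from 36.6 kcal/mol in electronic energy to 34.2 kcal/mol in free energy: by -2.4 kcal/mol. The entropy term alone comes to -0.5 kcal/mol: a single molecule keeps its translation and nearly all its rotation on the way to the saddle point. Over 208 counted reactions of the class: a median of -1.8 kcal/mol, -2.5 kcal/mol to -1.3 kcal/mol for four in five; here it lies inside that range. Taking 1.8 kcal/mol off the electronic barrier of each of these reactions gave the one in free energy to within 0.7 kcal/mol in at least four cases in five: the margin to keep. 36.6 kcal/mol less 1.8 kcal/mol leaves 34.8 kcal/mol; computed: 34.2 kcal/mol; the gap, 0.6 kcal/mol, lies inside the margin.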